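`C[S:6][c:7]1nn2c(-c3cccs3)c(C#N)c(N)[n:4][c:3]2[c:5]1-[c:9]1[n:2]c2ccccc2[n:8]1[CH3:1]`

A: Start with the groups on either side of the bond C5-C9 in this drawing. `C[S:6][c:7]1nn2c(-c3cccs3)c(C#N)c(N)[n:4][c:3]2[c:5]1-[c:9]1[n:2]c2ccccc2[n:8]1[CH3:1]`

B: Around C5-C9, N8 bears a methyl group, N2 is bare, C7 bears a sulfur substituent and C3 belongs to a fused ring.

A: The step is a biaryl-type turn through the plane.

B: C5 lies in a five-membered ring that shares C3 with a six-membered ring, and that outer ring carries a thiophene, a nitrile and an amino group. C9 lies in a second five-membered ring, fused to benzene.

A: The origin of the energies and structures is OrbMol v2, a neural network potential.

B: A forecast was written first, from the drawing and the motion alone.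

A: The forecaster began with the two five-membered rings, whose outer angles splay wide and hold neighbouring groups further apart than six-membered rings would. The forecaster took this to favour a near-flat form, with good conjugation between the electron-rich carbon C5 and the electron-poor carbon C9. Of the possible flat forms, the friendlier one seemed to be that with the sulfur on C7 beside the bare lone pair of N2, an attractive contact as long as the thioether methyl pointed away, while the methyl on N8 faced N4 and H1 could point at the N4 lone pair. The forecaster then reasoned that the methyl crowding and some strain at the sulfur contact would push the start modestly out of plane, well short of perpendicular. Passing through the plane, the forecaster thought, would only compress the methyl against N4 and the sulfur against N2, while conjugation and the sulfur contact paid back much of the cost. The forecaster concluded that the barrier would be small, a shallow double well with the flat form as its low central hump.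

B: Which atoms meet during the calculated passage?

A: At the saddle point C7 faces N2 and C3 faces N8. The dihedral angle C7-C5-C9-N8 measures 180° at the saddle.

B: The potential aims to copy ωB97M-V in def2-TZVPD.

A: How far does one ring turn against the other?

B: The twist of one ring against the other is about 40° before the turn, 0° in the transition state and about 40° after the turn.

A: What are the tightest contacts on each edge?

B: On the edge where C7 faces N2, the closest contact at the saddle point is S6···N2 at 2.77 Å. Where C3 passes N8, the nearest approach is N4···H1 at 2.08 Å.

A: And the geometry at the bond itself?

B: The angle C5-C9-N2 passes from 123° through 118° at the saddle to 123°. C5-C9 is 1.45 Å before the turn, 1.46 Å in the transition state and 1.45 Å after the turn.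

A: What does the turn cost?

B: Counting starts at the starting minimum, in gas-phase electronic energy. The calculation returns a 3.3 kcal/mol barrier. The barrier comes from one starting conformer.

A: Where does the end lie?

B: The end lies at 0.0 kcal/mol against the start, which counts as level.

A: How did the forecast fare?

B: The guess for the barrier, 1.0 kcal/mol, ended up 2.3 kcal/mol too low. The guess of 25° for the twist at the start was about 15° too narrow.

A: What remains open?

B: The passage with C7 facing N8 was not computed.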